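`[CoH:1]<-1(<-[C-]#[O+])(<-[C-:2]#[O+])(<-[C-]#[O+])<-[CH2:3]=[CH:5]1[C@]1(O)[C@H]([C@]2(C)CC[C@H]([C@]2(C(OC)=O)C(C1)=O)C)C`

Carbonyl groups, the hydrogen H1 and the vinyl group C3-C5, held side-on, sit next to the cobalt Co1. We write the step on the board: `[CoH:1]<-1(<-[C-]#[O+])(<-[C-:2]#[O+])(<-[C-]#[O+])<-[CH2:3]=[CH:5]1[C@]1(O)[C@H]([C@]2(C)CC[C@H]([C@]2(C(OC)=O)C(C1)=O)C)C>>[Co:1](<-[C-:2]#[O+])(<-[C-]#[O+])([CH2:3][CH2:5][C@@]1(O)CC(=O)[C@]2([C@@H](CC[C@@]2(C)[C@@H]1C)C)C(=O)OC)<-[C-]#[O+]`

At the start Co1 bears three carbon monoxide ligands. The vinyl group hangs on a ring carbon that carries a hydroxyl group, in a six-membered ring fused to a five-membered ring. Around those rings we find a ketone, a methyl ester and methyl groups. The step is a hydride shift from cobalt to the inner carbon of a bound alkene. We keep our eyes on Co1, H1 and C5. C5-H1 forms while Co1-H1 and Co1-C5 turn into an agostic contact. The coordinates and energies were taken from OrbMol v2, which is a neural network potential; OrbMol v2 was fitted to ωB97M-V/def2-TZVPD, and a small network taught at this level on similar steps corrected geometries and energies alike.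

Now we ask what the drawing leaves open. How does the vinyl group sit on the metal? The alkene starts lined up with the bond from Co1 to H1. Where does the carbonyl C2 stand? At the start C2 stands opposite H1 on Co1, and at the end it stands beside H1. Which ligand arrangements do we have on the board? One arrangement of the ligands was computed. Which spin state do we assign? All three points were calculated as singlets. Does the hydrogen part from the metal entirely? At the end H1 and C5 are held by Co1 in an agostic contact, which the drawing does not show. Is any other group in play? No other reactive group of the molecule was tested. The other steps of the cycle were left out.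

We turn to the shape. How far has H1 travelled on its way to C5? At the saddle point C5-H1 is 1.67 Å, at the end 1.17 Å. How long does the metal keep its hold on H1? Co1-H1 is 1.48 Å at the start, 1.49 Å at the saddle and 1.72 Å at the end. What does C5 do meanwhile? Co1-C5 moves from 2.24 Å through 2.15 Å in the transition structure to 2.22 Å. What becomes of the carbon-carbon link of the vinyl group? C5-C3 moves from 1.36 Å through 1.40 Å in the transition state to 1.50 Å. What of the tie to the terminal carbon? Co1-C3 is 2.07 Å at the saddle and 1.96 Å at the end. What figure do Co1, C3, C5 and H1 trace between them? The angle C3-Co1-H1 is 90° in the transition structure, and the angle Co1-H1-C5 measures 85° at the transition state.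

Gas-phase electronic energy is meant, counted from the starting minimum. The forward step needs a climb of 1.5 kcal/mol to the saddle point. A single starting conformer stands behind the barrier. The second minimum sits 6.2 kcal/mol below the first. One barrier of the step, forward or back, is near the method's error. Zero-point energy is left out of the electronic energies, and a hydrogen moves in this step. Which carbon ends on cobalt was set by the drawing and not found by the calculation.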